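Let us put the step on the board and read the bonds off it: `NC[C:2]#[N:8].C[CH:7]([C:5](=O)O)[CH3:3]>>C[CH:7]=[CH2:3].NC/[C:2](=[N:8]/[H])[C:5](=O)O`. C5-C2 forms, H3-N8 forms, C7-C5 breaks and C3-H3 breaks. C7-C3, drawn single on the left, rises to a double bond, and C2-N8, drawn triple on the left, is drawn double on the right. So the carboxyl carbon C5 leaves C7 and joins the cyano carbon C2, while H3 passes from the methyl carbon C3 to the cyano nitrogen N8. On the right we again have two molecules: one carries C7 and C3 joined by a double bond, and the other carries C5 on C2, with the former H3 on N8. These changes all belong to the same step, and at its saddle point the reacting atoms form a ring of six atoms.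

The saddle point and the minima on both sides were optimised at B3LYP-D3(BJ)/def2-SVP in the gas phase, and every other level on our board is a single point on those geometries. How high does this step stand above its starting molecules? How far does that number differ from level to level, and in which direction? And what energy separates the two sides of the equation? One convention for all that comes: barriers are counted from the separated molecules; unless something else is named they are given in electronic energy, in the gas phase, at B3LYP-D3(BJ)/def2-SVP.

We take the differences before the barriers themselves. We start with the level that keeps the same basis set, and going from B3LYP-D3(BJ)/def2-SVP to B3LYP/def2-SVP//B3LYP-D3(BJ)/def2-SVP, in electronic energy in the gas phase, raises the barrier, counted from the separated molecules, by 6.9 kcal/mol. We turn next to a level with its own functional and its own basis set, and going from B3LYP-D3(BJ)/def2-SVP to M06-2X/def2-TZVP//B3LYP-D3(BJ)/def2-SVP, in electronic energy in the gas phase, raises the barrier, counted from the separated molecules, by 13.3 kcal/mol. A further level carries that second basis set, and going from B3LYP-D3(BJ)/def2-SVP to ωB97M-V/def2-TZVP//B3LYP-D3(BJ)/def2-SVP, in electronic energy in the gas phase, raises the barrier, counted from the separated molecules, by 14.3 kcal/mol.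

Now we write the barriers down in that order, beginning from the level of the geometries. There the step has a barrier in electronic energy above the separated molecules at B3LYP-D3(BJ)/def2-SVP in the gas phase that comes to 64.1 kcal/mol. Then comes a barrier in electronic energy above the separated molecules at B3LYP/def2-SVP//B3LYP-D3(BJ)/def2-SVP in the gas phase that comes to 71.0 kcal/mol. Next on the board we write a barrier in electronic energy above the separated molecules at M06-2X/def2-TZVP//B3LYP-D3(BJ)/def2-SVP in the gas phase that comes to 77.5 kcal/mol. The remaining level carries a barrier in electronic energy above the separated molecules at ωB97M-V/def2-TZVP//B3LYP-D3(BJ)/def2-SVP in the gas phase that comes to 78.4 kcal/mol.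

That leaves our third question, the two sides of the equation. We write down a reaction energy of 16.2 kcal/mol in electronic energy between the separate, relaxed molecules of the two sides at B3LYP-D3(BJ)/def2-SVP in the gas phase, and next to it a reaction energy of 16.3 kcal/mol in electronic energy between the separate, relaxed molecules of the two sides at B3LYP/def2-SVP//B3LYP-D3(BJ)/def2-SVP in the gas phase. For the remaining two levels the calculation yields a reaction energy of 20.6 kcal/mol in electronic energy between the separate, relaxed molecules of the two sides at M06-2X/def2-TZVP//B3LYP-D3(BJ)/def2-SVP in the gas phase and a reaction energy of 19.8 kcal/mol in electronic energy between the separate, relaxed molecules of the two sides at ωB97M-V/def2-TZVP//B3LYP-D3(BJ)/def2-SVP in the gas phase.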